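Start with what stands on the page: `O=c1o[cH:4][cH:9][cH:8][c:7]1C(F)(F)F.FC(F)[C:2]#[CH:6]>>O=C1O[C@H:4]2[CH:9]=[CH:8][C@:7]1(C(F)(F)F)[C:2](C(F)F)=[CH:6]2`. What sits on the reacting atoms? In `O=c1o[cH:4][cH:9][cH:8][c:7]1C(F)(F)F`, C7 carries the trifluoromethyl group and is joined to the carbonyl carbon, while C4 carries a hydrogen and is joined to the ring oxygen. In `[CH:6]#[C:2]C(F)F`, C2 carries the difluoromethyl group and C6 a hydrogen. Two bonds must form, C7-C2 and C4-C6. The ester group then bridges C4 and C7 in `O=C1O[C@H:4]2[CH:9]=[CH:8][C@:7]1(C(F)(F)F)[C:2](C(F)F)=[CH:6]2`, C2-C6 drops from a triple to a double bond, C4-C9 and C7-C8 drop to single bonds, and C8-C9 rises to a double bond. As drawn, from left to right, this step is a Diels-Alder reaction of a 2-pyrone with an alkyne.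

How hard should this be, judged from the drawing alone? The forecaster reasoned that the ring would be a poor diene since its conjugation would have to be disrupted on the way to the transition state. The forecaster argued that the trifluoromethyl group on C7 would make that end less nucleophilic. It reasoned that the alkyne would be electron-poor too, so that the pairing would be mismatched. The forecaster expected an alkyne to be somewhat less reactive than an alkene, and these points should raise the barrier. What about the energy of the whole step? The forecaster reasoned that forming two strong sigma bonds would release energy. It argued that the lost conjugation of the ring and the cost of the bridged adduct would take some of that back.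

What must be fixed before any barrier can be quoted? What follows is electronic energy at ωB97M-V/def2-TZVP on geometries from B3LYP-D3(BJ)/def2-SVP in the gas phase wherever nothing else is named, with each barrier counted from the separated molecules. The calculation gives a 22.6 kcal/mol barrier in electronic energy above the separated molecules at ωB97M-V/def2-TZVP//B3LYP-D3(BJ)/def2-SVP in the gas phase. The blind forecast of 30.0 kcal/mol for the barrier in electronic energy above the separated molecules at ωB97M-V/def2-TZVP//B3LYP-D3(BJ)/def2-SVP in the gas phase was 7.4 kcal/mol too high.

Is that the only number worth the name of barrier? The next kind of energy brings a 23.2 kcal/mol barrier in electronic energy with zero-point energy above the separated molecules at ωB97M-V/def2-TZVP//B3LYP-D3(BJ)/def2-SVP in the gas phase. Going from electronic energy to electronic energy with zero-point energy at B3LYP-D3(BJ)/def2-SVP in the gas phase moves the barrier, counted from the separated molecules, by 0.6 kcal/mol, which counts as about the same. The enthalpy of activation is the heat that must go in at constant pressure to bring the separated molecules to the saddle point. Here the saddle point has a 22.7 kcal/mol barrier in enthalpy above the separated molecules at ωB97M-V/def2-TZVP//B3LYP-D3(BJ)/def2-SVP in the gas phase. Going from electronic energy to enthalpy at B3LYP-D3(BJ)/def2-SVP in the gas phase moves the barrier, counted from the separated molecules, by 0.1 kcal/mol, which counts as about the same. And what of free energy? The step now faces a 36.9 kcal/mol barrier in free energy (harmonic, 1 atm) above the separated molecules at ωB97M-V/def2-TZVP//B3LYP-D3(BJ)/def2-SVP in the gas phase. Going from electronic energy to free energy (harmonic, 1 atm) at B3LYP-D3(BJ)/def2-SVP in the gas phase raises the barrier, counted from the separated molecules, by 14.3 kcal/mol. What does the treatment of the low modes do? That variant yields a 37.3 kcal/mol barrier in free energy (low modes after Grimme, 1 atm) above the separated molecules at ωB97M-V/def2-TZVP//B3LYP-D3(BJ)/def2-SVP in the gas phase. Does the standard state count as well? The harmonic route yields a 35.0 kcal/mol barrier in free energy (harmonic, 1 M) above the separated molecules at ωB97M-V/def2-TZVP//B3LYP-D3(BJ)/def2-SVP in the gas phase. The route with the treated low modes yields a 35.4 kcal/mol barrier in free energy (low modes after Grimme, 1 M) above the separated molecules at ωB97M-V/def2-TZVP//B3LYP-D3(BJ)/def2-SVP in the gas phase.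

How much hangs on the level of theory? Keeping the structures of the saddle point and of the minima on both sides as B3LYP-D3(BJ)/def2-SVP gave them, the barrier in electronic energy above the separated molecules in the gas phase is 17.3 kcal/mol at B3LYP-D3(BJ)/def2-SVP, 25.1 kcal/mol at B3LYP/6-31G(d), 16.0 kcal/mol at B3LYP-D3(BJ)/6-31G(d), 19.2 kcal/mol at PBE0-D3(BJ)/def2-TZVP and 22.6 kcal/mol at ωB97M-V/def2-TZVP. And how does each level stand against the level of the geometry? Set against B3LYP-D3(BJ)/def2-SVP, B3LYP/6-31G(d)//B3LYP-D3(BJ)/def2-SVP raises the barrier, counted from the separated molecules, by 7.8 kcal/mol, both in electronic energy in the gas phase. Next, set against B3LYP-D3(BJ)/def2-SVP, B3LYP-D3(BJ)/6-31G(d)//B3LYP-D3(BJ)/def2-SVP lowers the barrier, counted from the separated molecules, by 1.3 kcal/mol, both in electronic energy in the gas phase. Then set against B3LYP-D3(BJ)/def2-SVP, PBE0-D3(BJ)/def2-TZVP//B3LYP-D3(BJ)/def2-SVP raises the barrier, counted from the separated molecules, by 1.9 kcal/mol, both in electronic energy in the gas phase.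

Where does the step lead? The path ends with a reaction energy of -35.4 kcal/mol in electronic energy between the minima at the two ends of the path at ωB97M-V/def2-TZVP//B3LYP-D3(BJ)/def2-SVP in the gas phase. The geometry's own level has a reaction energy of -32.1 kcal/mol in electronic energy between the minima at the two ends of the path at B3LYP-D3(BJ)/def2-SVP in the gas phase. The two sides show a reaction energy of -41.3 kcal/mol in electronic energy between the separate, relaxed molecules of the two sides at ωB97M-V/def2-TZVP//B3LYP-D3(BJ)/def2-SVP in the gas phase. The blind forecast of -15.0 kcal/mol for the reaction energy in electronic energy between the separate, relaxed molecules of the two sides at ωB97M-V/def2-TZVP//B3LYP-D3(BJ)/def2-SVP in the gas phase was 26.3 kcal/mol too high.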